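The groups at the reacting atoms can be read from the drawing: `[N-:7]=[N+:1]=[O:4].c1cncc(C[C:8]#[CH:5])c1>>c1cncc(C[c:8]2[n:7][n:1][o:4][cH:5]2)c1`. The step drawn here, read from left to right, is a 1,3-dipolar cycloaddition of nitrous oxide to an alkyne. Nitrous oxide is a chain of three atoms: N7 at one end with a formal negative charge, N1 in the middle with a formal positive charge, O4 at the other end, and N1 drawn with a double bond to each neighbour. Neither N7 nor O4 carries any further group. The alkyne is a pyridine ring with a side chain on a ring carbon separated from the ring nitrogen by one further carbon. That side chain is a methylene group joined to C8, and C8 is triple-bonded to C5, which bears one hydrogen. The product is one neutral molecule, in which the methylene group links the pyridine ring to a new five-membered ring of two carbons, two nitrogens and one oxygen. Two bonds form: O4-C5 closes one side of that ring and N7-C8 the other. O4-N1 drops to a single bond. C5-C8, drawn triple in the alkyne, is a ring bond in the product. One set of geometries, optimised at B3LYP-D3(BJ)/def2-SVP, serves both levels; each reaction energy is taken between the separate, relaxed molecules of the two sides; the energies are electronic, in the gas phase. At B3LYP/def2-SVP this step's reaction energy is -40.9 kcal/mol; at B3LYP-D3(BJ)/def2-SVP it is -44.9 kcal/mol; that is a shift of -4.0 kcal/mol. For this class (119 counted steps), the median shift is -4.3 kcal/mol and eight of ten fall between -6.0 kcal/mol and -3.9 kcal/mol; this step, one of those counted, lies inside that span. With a further step of this class in hand, take 4.3 kcal/mol off the value at B3LYP/def2-SVP, and the result estimates that step's reaction energy at B3LYP-D3(BJ)/def2-SVP, usually to within 1.7 kcal/mol, that span's farthest reach from its median; what the margin covers is the shift's spread among the counted steps, not the error of either level. Worked on this step, -40.9 kcal/mol less 4.3 kcal/mol makes -45.2 kcal/mol; the calculation at B3LYP-D3(BJ)/def2-SVP has -44.9 kcal/mol; the difference, 0.3 kcal/mol, is inside the margin; if the 4.3 kcal/mol is left out, the gap comes to 4.0 kcal/mol.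

How often such an estimate holds was counted on some computed cases of the class; for further cases it may hold less often.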